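The forecaster had the two drawn structures, the list of bonds that change, and the method and medium of the calculation. It had no energy, no length and no bond order. The starting material is `[CH2:6]=[CH:4][N:7]1NC(C)(C)[C:8]1=[CH2:3]`, a four-membered ring with two neighbouring nitrogens, a carbon bearing two methyl groups, and a carbon that carries a methylene group outside the ring. One ring nitrogen, N7, carries a vinyl group. The product is `C#CC(C)(C)N/N=C/C`, an open chain. With labels the step reads `CC1(C)N[N:7]([CH:4]=[CH2:6])[C:8]1=[CH2:3]>>CC(C)(N/[N:7]=[CH:4]/[CH3:6])[C:8]#[CH:3]`. The hydrogen H3 leaves the methylene carbon C3 and lands on the vinyl end C6, which means that C3-H3 breaks and C6-H3 forms. In the same step the ring bond N7-C8 breaks and the ring opens. C8-C3 rises to a triple bond, C4-N7 rises to a double bond, and C6-C4 drops to a single bond. The reacting atoms H3, C3, C8, N7, C4 and C6 make a ring of six atoms.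

The forecaster reasoned that opening the small ring should help the step along. It thought that turning the methylene group into an alkyne and stretching the bond from carbon to hydrogen would cost energy. The forecaster concluded that the barrier would lie under that of an ordinary fragmentation of this kind. For the geometry, the forecaster pictured the ring bond as weak and expected it to be stretched a long way at the saddle point. It expected the hydrogen to sit roughly midway between its two carbons. The forecaster assumed that the step would give off some energy, so it expected a central transition state.

Now the computed geometry, starting with the hydrogen. In the starting material the optimised structure has C3-H3 at 1.09 Å at the reactant end of the path. At the saddle point the same bond appears as C3-H3 at 1.60 Å at the transition state. On this length, the forecast of 1.38 Å for C3-H3 came out 0.22 Å too short. The hydrogen's new partner is close by, with C6-H3 at 1.27 Å, against C6-H3 at 1.10 Å at the product end of the path.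

The ring bond comes next. It starts as N7-C8 at 1.39 Å at the reactant end of the path, and the saddle point shows N7-C8 at 1.77 Å at the transition state. The forecast of 2.05 Å for N7-C8 came out 0.28 Å too long.

How far has each bond come in terms of bonding? A word on terms: by bond order is meant the Wiberg bond order in the IAO basis, by charge the IAO charge, at B3LYP-D3(BJ)/def2-SVP. For the hydrogen's old bond, C3-H3 has made 69% of its change in bond order at the transition state, and for its new one, C6-H3 has made 65% of its change in bond order. For the ring bond, N7-C8 has made 50% of its change in bond order. The vibration that carries the molecule over the top has a single imaginary frequency of 969i cm-1; in it, C3-H3 makes up 59% of the stretching of the three forming and breaking bonds in the imaginary mode, and N7-C8 makes up 3% of the stretching of the three forming and breaking bonds in the imaginary mode. Over the whole set, on average the three forming and breaking bonds stand at 61% of their change in bond order at the transition state. As to where the saddle point lies on the path, the blind forecast that the transition state would be central does not hold: the saddle point is late.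

What remains is the height of the climb. As a convention, energies are given in electronic energy at ωB97M-V/def2-TZVP//B3LYP-D3(BJ)/def2-SVP in the gas phase, unless something else is named, and a barrier is counted from the minimum at the reactant end of the path. Between the two ends, the calculation finds a reaction energy in electronic energy between the minima at the two ends of the path at ωB97M-V/def2-TZVP//B3LYP-D3(BJ)/def2-SVP in the gas phase that comes to 9.4 kcal/mol. The guess that the step would give off some energy does not hold at this level: the calculation puts the step uphill. For the climb itself it arrives at a barrier of 57.4 kcal/mol in electronic energy above the minimum at the reactant end of the path at ωB97M-V/def2-TZVP//B3LYP-D3(BJ)/def2-SVP in the gas phase. Regarding that height, the blind forecast of 33.0 kcal/mol for the barrier in electronic energy above the minimum at the reactant end of the path at ωB97M-V/def2-TZVP//B3LYP-D3(BJ)/def2-SVP in the gas phase came out 24.4 kcal/mol too low.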